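`C[Si](C)(C)[N:5]=[N+:9]=[N-:3].C[CH:6]=[CH2:4]>>C[Si](C)(C)[N:5]1[N:9]=[N:3][C@@H:6](C)[CH2:4]1`

`C[Si](C)(C)[N:5]=[N+:9]=[N-:3].COC[CH:6]=[CH2:4]>>COC[C@H:6]1[N:3]=[N:9][N:5]([Si](C)(C)C)[CH2:4]1`

The pair shown is made of two reactions of a single class: from left to right as drawn, a 1,3-dipolar cycloaddition of an azide to an alkene each time.

Same in the methyl member and the methoxymethyl member: the azide on the left-hand side, with its trimethylsilyl group on N5, N9 in the middle of the nitrogen chain and N3 at the open end. Same too, in the second molecule on the left: a terminal methylene carbon, C4, double-bonded to C6, which carries one hydrogen and the varied group. The right-hand side of each member is one molecule, a ring of five atoms running N5, N9, N3, C6, C4 and back to N5. New on the right: N5-C4 forms and N3-C6 forms. N5-N9 drops to a single bond, and C4-C6 drops to a single bond. No connection between atoms is gone. The formal charges on N9 and N3 are gone. Now the changed group. The methyl member has a methyl group on C6; the methoxymethyl member has a methoxymethyl group there, a methylene carbon joined to C6, then an oxygen carrying a methyl. On the left-hand side the group sits directly on the alkene carbon C6, and on the right-hand side directly on the ring carbon C6, bonded to N3 and C4: on an atom whose bonds change, both times. The oxygen of the methoxymethyl group stands further off, two bonds from C6.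

Neither kind of energy has structures of its own: structures and harmonic frequencies are those of B3LYP-D3(BJ)/def2-SVP; either member's reaction energy is a difference between the separate, relaxed molecules of the two sides: right-hand side less left-hand side; only the kind of energy changes; level and medium stay B3LYP-D3(BJ)/def2-SVP and the gas phase; a difference of 1.0 kcal/mol or less is too close to call; above that, the lower reaction energy is the more negative or less positive one; each free energy is that of ideal gases at 1 atm and 298.15 K; both reactions join two molecules into one; the entropy lost with the free motion of two molecules enters only the free energy, with a plus sign.

In electronic energy, -21.2 kcal/mol is computed as the reaction energy of the methyl member, -23.6 kcal/mol as that of the methoxymethyl member, so that the methoxymethyl member lies 2.4 kcal/mol lower.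

The methyl member's reaction energy in free energy amounts to -4.7 kcal/mol, the methoxymethyl member's to -5.8 kcal/mol: a difference of 1.1 kcal/mol, and the methoxymethyl member lies lower.

Run the methoxymethyl member's reaction forwards and the methyl member's backwards, on paper: the energy of that exchange is the methoxymethyl member's reaction energy less the methyl member's.

From electronic energy to free energy, +16.5 kcal/mol is the shift of the methyl member's reaction energy and +17.8 kcal/mol that of the methoxymethyl member's; the difference between the two changes by 1.3 kcal/mol, from -2.4 kcal/mol to -1.1 kcal/mol.

Within the class (490 counted pairs from 505 reactions), the median sizes are 17.6 kcal/mol for the shift of a reaction energy and 0.4 kcal/mol for the change of a difference; in eight pairs out of ten the change stays at 0.7 kcal/mol or less; 350 pairs can be ranked in electronic energy, and in free energy the ranking is unchanged in 320, reversed in 1 and lost, as too close, in 29; this pair was itself counted.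

On a further pair from this class, carry the difference in electronic energy over unchanged; eight times out of ten the difference in free energy lies within 0.7 kcal/mol of that; the ranking is kept in 320 of 350 ranked pairs; one reaction energy alone shifts by 17.6 kcal/mol in the median, at least double the 0.4 kcal/mol of a difference; the 0.7 kcal/mol reflects how the differences scatter, not how accurate the harmonic treatment is.

This pair's own difference changes by 1.3 kcal/mol between the two settings, outside the rule's 0.7 kcal/mol; in electronic energy as in free energy, the lower reaction energy belongs to the methoxymethyl member.

How often such an estimate holds was counted on some computed cases of the class; for further cases it may hold less often.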